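We begin at the reactant end of the path, with two molecules on the board and every bond as drawn. One partner is the carbonyl oxide `C[C:1](C)=[O+:6][O-:7]`, the other is the thiol `N#CC1([SH:4])CC1`, and the whole change that we want to follow reads `C[C:1](C)=[O+:6][O-:7].N#CC1([SH:4])CC1>>C[C:1](C)([O:6][OH:7])[S:4]C1(C#N)CC1`. The step drawn here, read from left to right, is an addition of the S-H bond of a single thiol molecule across a carbonyl oxide, computed in the gas phase.

Let us read the carbonyl oxide atom by atom. C1 carries two methyl groups and a double bond to O6. O6 bears a formal positive charge and a single bond to O7, and O7 bears a formal negative charge. The thiol has a three-membered carbon ring, and one ring carbon holds both a cyano group and the sulfur. S4 holds H4, and H4 is the hydrogen that moves, from S4 to O7. The cyano group and the ring stand alike on both sides of the arrow.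

Now we compare the two sides bond by bond. C1-S4 forms, O7-H4 forms and S4-H4 breaks. C1-O6 drops to a single bond, and the formal charges on O6 and O7 are gone on the right-hand side. So the drawing leaves us with a hydrogen to move and a new bond to carbon to make. What it leaves open is the place of the transition state, its height and the timing of these bonds.

For our walk along the path, here the level is B3LYP-D3(BJ)/def2-SVP in the gas phase, energies are told in electronic energy and a barrier is measured from the complex of the two partners, save where something else is named. Bond orders are Wiberg bond orders in the IAO basis.

Where does the transition state lie? The transition state is reached at 16% of the stretch of the path in which the bonds change. For the atoms C1, S4, H4 and O7 we note that 16% into the stretch of the path in which the bonds change, the electronic energy at B3LYP-D3(BJ)/def2-SVP in the gas phase stands at 5.4 kcal/mol above the complex of the two partners; C1-S4 is 2.97 Å long (bond order 0.15), O7-H4 is 1.29 Å long (0.38), S4-H4 is 1.59 Å long (0.57).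

How high is the transition state? The climb comes out as a barrier of 5.4 kcal/mol at B3LYP-D3(BJ)/def2-SVP in the gas phase, in electronic energy, above the complex of the two partners. Beside it stands a barrier of 6.1 kcal/mol at ωB97M-V/def2-TZVP//B3LYP-D3(BJ)/def2-SVP in the gas phase, in electronic energy, above the complex of the two partners.

How far have the three bonds come at the transition state? At the transition state the three forming and breaking bonds stand, on average, at 30% of their change in bond order; under 40% counts as early and over 60% as late, so it is early; the per cent of the stretch measures something else, the place on the way. And how do O7-H4 and S4-H4 stand against each other there? At the transition state, O7-H4 and S4-H4 are about equally far along.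

Do the bonds change together or one after the other? Along the path C1-S4 lags behind O7-H4, and along the path O7-H4 and S4-H4 change together. The path runs in one stage.

Our eye then goes to C1 and S4, with the former H4 now on O7 in view as well. 75% into the stretch of the path in which the bonds change, the electronic energy at B3LYP-D3(BJ)/def2-SVP in the gas phase stands at 9.8 kcal/mol below the complex of the two partners; C1-S4 is 2.30 Å long (bond order 0.68), O7-H4 is 1.00 Å long (0.75), S4-H4 is 2.13 Å long (0.13). From the point at 75% of that stretch the energy has 14.9 kcal/mol yet to fall to the minimum at the product end of the path. In the calculation the step has a reaction energy of -24.7 kcal/mol at B3LYP-D3(BJ)/def2-SVP in the gas phase, in electronic energy, between the minima at the two ends of the path.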